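`C1[N:4](C[C@@H]2OC(=O)C(C2)(CC)CC)CCN(c2ccccc2)C1.[CH3:8][Br:9]`

Two bonds concern you today, N4-C8 and C8-Br9, and both labels stand in the step as drawn: `C1[N:4](C[C@@H]2OC(=O)C(C2)(CC)CC)CCN(c2ccccc2)C1.[CH3:8][Br:9]>>CCC1(C[C@H](C[N+:4]2([CH3:8])CCN(CC2)c2ccccc2)OC1=O)CC.[Br-:9]`. N4-C8 forms and C8-Br9 breaks. In kind, the step is a halide displacement at carbon by a tertiary amine. What sits on the reacting atoms? Look at the substrate: it holds a six-membered ring with two nitrogens and a five-membered lactone ring. The lactone ring carries two ethyl groups on the carbon next to its carbonyl. N4 is one of the two ring nitrogens, and the other bears the phenyl group. Besides its two ring carbons, N4 carries a methylene group, and that methylene joins it to the lactone ring at the carbon bonded to the ring oxygen. And C8? It is a methyl carbon, with three hydrogens and Br9 as its neighbours. In the product N4 carries four carbons, and Br9 stands alone as bromide.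

So how long are the two bonds at the saddle point? Begin with the bromomethane, which has a C8-Br9 length of 1.94 Å at the path's reactant end. Set beside it are lengths of 1.94 Å for N4-C8 and 2.47 Å for C8-Br9 in the transition structure. Against these stands N4-C8 at 1.50 Å at the path's product end.

Now a word on the next two quantities: GFN2-xTB supplied the Wiberg bond orders and the charges. How much bonding does each of the two bonds show at the transition state? You read an N4-C8 bond order of 0.39 at the transition state beside a C8-Br9 bond order of 0.55. Which partner gives up charge? The substrate has given up charge at the transition state, and the bromomethane has taken up charge at the transition state.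

How high does the barrier lie, then? The neural network potential OrbMol v2 yielded both energies and geometries. For what comes now, barriers count from the isolated molecules, in gas-phase free energy (298 K and 1 atm, low modes treated after Grimme), where nothing else is named. For this step the computation returns a barrier that comes to 35.4 kcal/mol. A single starting conformer stands behind the barrier. The potential mimics ωB97M-V with def2-TZVPD.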